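`C[N:7]=[N+:4]=[N-:9].C1CC[C:2](=[CH2:3])C1`

Start with the ring of five atoms in which the bonds change: N7, N4 and N9 from the azide, C2 and C3 from the alkene. A sceptic asks to see the drawing before anything else, and here it is: `C[N:7]=[N+:4]=[N-:9].C1CC[C:2](=[CH2:3])C1>>C[N:7]1[N:4]=[N:9][C:2]2(CCCC2)[CH2:3]1`. The step drawn here, read from left to right, is a 1,3-dipolar cycloaddition of an azide to an alkene.

Read the left side atom by atom. In `C[N:7]=[N+:4]=[N-:9]` a methyl group stands on N7, N4 carries the formal positive charge, N9 carries the formal negative charge, and the three nitrogens form a chain. In `[CH2:3]=[C:2]1CCCC1` C2 belongs to a ring of five carbon atoms and carries C3, a methylene end, through a double bond.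

Now the right side, `C[N:7]1[CH2:3][C:2]2(CCCC2)[N:9]=[N:4]1`. N7 still carries its methyl group, and the chain of three nitrogens is closed through C3 and C2 into a new ring. C2 now belongs to two rings at once. Two bonds form, N7-C3 and N9-C2. C3-C2 drops to a single bond, and N7-N4 drops to a single bond. Each of these claims can be checked by counting bonds on the drawing. What the drawing leaves open is the energy and the distances along the path, and those have to come from the calculation.

Two conventions come in here, so that each number can be checked against its terms. Energies are given in electronic energy at B3LYP-D3(BJ)/def2-SVP in the gas phase, unless something else is named, and a barrier is counted from the complex of the two partners. By bond order is meant the Wiberg bond order in the IAO basis.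

Look at N7 and C3, then at N9 and C2. What separates N7 from C3, and N9 from C2, near the start of the stretch in which the bonds change? In the calculation, the point at 3% of the stretch of the path in which the bonds change has an electronic energy at B3LYP-D3(BJ)/def2-SVP in the gas phase of 11.9 kcal/mol above the complex of the two partners, with 2.50 Å for N7-C3 (bond order 0.06), 2.61 Å for N9-C2 (0.05).

Somewhere on this path the ring of N7, N4, N9, C2 and C3 passes a saddle point. Where does the transition state lie? As computed, the transition state lies at 41% of the stretch of the path in which the bonds change. How high does it stand, and what does a second level say? The calculation gives a barrier in electronic energy above the complex of the two partners at B3LYP-D3(BJ)/def2-SVP in the gas phase that comes to 21.3 kcal/mol, and right beside it stands a barrier in electronic energy above the complex of the two partners at ωB97M-V/def2-TZVP//B3LYP-D3(BJ)/def2-SVP in the gas phase that comes to 25.8 kcal/mol. And how far have N7-C3 and N9-C2 come there, on the measure of bond order? The two forming bonds have made 34% of their change in bond order at the transition state, on average: by that measure (under 40% early, over 60% late) it is early; where it lies on the way, in per cent of the stretch, is another measure. Along the path the bonds change in one stage.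

What lengths and bond orders do N7-C3 and N9-C2 show at the close of the stretch? On the computed path, the point at 98% of the stretch of the path in which the bonds change has an electronic energy at B3LYP-D3(BJ)/def2-SVP in the gas phase of 14.7 kcal/mol below the complex of the two partners, with 1.55 Å for N7-C3 (bond order 0.93), 1.62 Å for N9-C2 (0.89). Yet from the point at 98% of that stretch the energy has 8.7 kcal/mol yet to fall to the minimum at the product end of the path. The step is computed to have a reaction energy in electronic energy between the minima at the two ends of the path at B3LYP-D3(BJ)/def2-SVP in the gas phase that comes to -23.4 kcal/mol.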